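The step is `O(c1ccc2n(ccc2c1)C(N(c1[c:7]c(C(C)(C)CO)on1)C[CH:4]=[CH2:1])=O)c1ncnc2CNCc12>>c1c2n(C(=O)N3c4noc(C(CO)(C)C)[c:7]4[CH2:1][CH:4]C3)ccc2cc(Oc2ncnc3c2CNC3)c1`. C7 is a ring carbon of the isoxazole and bears the radical. One neighbouring ring carbon carries a tertiary alkyl group with a hydroxymethyl arm. The other neighbouring ring carbon carries a nitrogen, which holds the allyl group and a carbonyl group joined to the indole nitrogen. C1 is the methylene terminus of the allyl group, and C4 is its inner carbon. The bond C1-C7 forms, and C1-C4 drops to a single bond, which leaves the radical on C4.

In kind, the step is a closure of a six-membered ring by an aryl radical on an allyl group.

The forecaster reasoned that the radical at C7 would be very reactive. It thought that the unpaired electron would lack any delocalization. The closure should be strongly exothermic and the transition state early. The forming C1-C7 bond should therefore remain long. The forecaster also assumed that the tether would add a cost. It expected that the allyl group would have to rotate for C1 to reach C7. It judged that conjugation of the nitrogen with the carbonyl group would restrict that rotation. It argued that the splayed exocyclic angles of a five-membered ring would make C7 harder to reach. The forecaster concluded that the barrier would be higher than for an unconstrained addition.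

The alkene unit shows C1-C4 at 1.33 Å at the path's start. The optimised structure of the saddle point has C1-C7 measuring 2.37 Å at the saddle and C1-C4 measuring 1.34 Å at the saddle. On the forming bond, the guess of 2.32 Å for C1-C7 lay 0.05 Å too short.

How high is the barrier? Gas-phase electronic energy is meant, measured from the minimum on the reactant side. Both energies and geometries were produced by a neural network potential named OrbMol v2. The calculation finds a barrier of 1.7 kcal/mol. The blind guess of 7.0 kcal/mol for the barrier ended up 5.3 kcal/mol too high. The barrier is that of a single starting conformer.

The new ring carries C1-C7 measuring 1.50 Å at the path's product end, alongside C1-C4 measuring 1.49 Å at the path's product end. For the closure as a whole, the energy balance is a reaction energy of -45.6 kcal/mol, from start to end of the path. The potential mimics ωB97M-V in def2-TZVPD.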